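`CC(C)C=[C:7]=[O:8].C[C:1](F)=[C:3]=O`

C1 of `C[C:1](F)=[C:3]=O` carries a methyl group and a fluorine atom and is double-bonded to C3, whose other double bond goes to an oxygen. In `CC(C)C=[C:7]=[O:8]`, C7 is double-bonded to O8 on one side and, on the other, to a carbon that bears a hydrogen and an isopropyl group. The product `CC(C)/C=C1/OC(=O)[C@@]1(C)F` as drawn holds a ring of four atoms, with a carbonyl group and an exocyclic double bond on it.

Which bonds have to change? C1-C7 forms and C3-O8 forms, while C1-C3 drops to a single bond and C7-O8 drops to a single bond. As drawn, from left to right, this step is a [2+2] cycloaddition of two ketenes to a 4-alkylidene beta-lactone (the diketene type).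

Before any number is trusted, its origin has to be known. The saddle point and the minima on both sides were optimised at B3LYP-D3(BJ)/def2-SVP in the gas phase, and every other level here is a single point on those geometries. How high is the saddle point, then, and what does the whole step release? Energies are given in electronic energy at B3LYP-D3(BJ)/def2-SVP in the gas phase, unless something else is named, and a barrier is counted from the separated molecules. The calculation finds a barrier in electronic energy above the separated molecules at B3LYP-D3(BJ)/def2-SVP in the gas phase that comes to 14.5 kcal/mol. For the whole step there is a reaction energy in electronic energy between the separate, relaxed molecules of the two sides at B3LYP-D3(BJ)/def2-SVP in the gas phase that comes to -41.3 kcal/mol.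

A barrier always belongs to a level, and that leaves questions open. How much of this number belongs to the dispersion term? What does a different functional give on the same basis set, and what does a different basis set give?

Take the dispersion term away and the level is B3LYP/def2-SVP. The step then shows a barrier in electronic energy above the separated molecules at B3LYP/def2-SVP//B3LYP-D3(BJ)/def2-SVP in the gas phase that comes to 20.5 kcal/mol. For the whole step this single point has a reaction energy in electronic energy between the separate, relaxed molecules of the two sides at B3LYP/def2-SVP//B3LYP-D3(BJ)/def2-SVP in the gas phase that comes to -36.7 kcal/mol. At B3LYP-D3(BJ)/def2-SVP, in electronic energy, the D3(BJ) dispersion term lowers the barrier, counted from the separated molecules, by 6.0 kcal/mol.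

Now the different functional on the same basis set: what does ωB97X-D/def2-SVP report? Here the step shows a barrier in electronic energy above the separated molecules at ωB97X-D/def2-SVP//B3LYP-D3(BJ)/def2-SVP in the gas phase that comes to 17.3 kcal/mol. The two sides are then set apart by a reaction energy in electronic energy between the separate, relaxed molecules of the two sides at ωB97X-D/def2-SVP//B3LYP-D3(BJ)/def2-SVP in the gas phase that comes to -46.9 kcal/mol. Going from B3LYP-D3(BJ)/def2-SVP to ωB97X-D/def2-SVP//B3LYP-D3(BJ)/def2-SVP, in electronic energy in the gas phase, raises the barrier, counted from the separated molecules, by 2.8 kcal/mol.

And if that functional stays and the basis set changes, as in ωB97X-D/6-311+G(d,p)? This level yields a barrier in electronic energy above the separated molecules at ωB97X-D/6-311+G(d,p)//B3LYP-D3(BJ)/def2-SVP in the gas phase that comes to 19.4 kcal/mol. Its figure for the whole step is a reaction energy in electronic energy between the separate, relaxed molecules of the two sides at ωB97X-D/6-311+G(d,p)//B3LYP-D3(BJ)/def2-SVP in the gas phase that comes to -41.6 kcal/mol. Going from B3LYP-D3(BJ)/def2-SVP to ωB97X-D/6-311+G(d,p)//B3LYP-D3(BJ)/def2-SVP, in electronic energy in the gas phase, raises the barrier, counted from the separated molecules, by 4.9 kcal/mol.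

What does the last level give, where functional and basis set both differ from those of the optimisation? The step here shows a barrier in electronic energy above the separated molecules at ωB97M-V/def2-TZVP//B3LYP-D3(BJ)/def2-SVP in the gas phase that comes to 17.5 kcal/mol. Its figure for the whole step is a reaction energy in electronic energy between the separate, relaxed molecules of the two sides at ωB97M-V/def2-TZVP//B3LYP-D3(BJ)/def2-SVP in the gas phase that comes to -42.6 kcal/mol. Going from B3LYP-D3(BJ)/def2-SVP to ωB97M-V/def2-TZVP//B3LYP-D3(BJ)/def2-SVP, in electronic energy in the gas phase, raises the barrier, counted from the separated molecules, by 3.0 kcal/mol.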